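I start with what is drawn. One partner is `C[C:6]#[N+:7][O-:5]`. C6 carries a methyl group and is triply bonded to N7. N7 has a formal positive charge, and O5 beside it a formal negative one. The other partner is `CO/[CH:4]=[CH:9]/[N+](=O)[O-]`. C4 and C9 share a double bond. C4 bears a methoxy group. C9 bears a nitro group.

The product is `CO[C@H:4]1[O:5][N:7]=[C:6](C)[C@@H:9]1[N+](=O)[O-]`. I read the ring atom by atom: C4, O5, N7, C6, C9, and back to C4. That is a ring of five atoms. The methoxy group is still on C4 and the nitro group is still on C9.

Now the bonds. C6-C9 forms. O5-C4 forms. C6-N7 drops to a double bond. C9-C4 drops to a single bond. I note that the methyl-bearing carbon ends up next to the nitro-bearing carbon, and the oxygen next to the methoxy-bearing carbon.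

My questions are these. Does the path run in one piece or with a stop on the way? Where on it does the transition state lie? How far have the two new bonds come there? How high is the climb?

I need two conventions in place. On bonds, by bond order is meant the Wiberg bond order in the IAO basis. On energies, unless something else is named, an energy here is an electronic energy at B3LYP-D3(BJ)/def2-SVP in the gas phase, and a barrier is counted from the complex of the two partners.

I take the shape of the path as my starting question. In the calculation, the path has a single stage. There is one saddle point to locate, and the reacting atoms form a ring of five atoms there.

I walk in from the reactant end and look at the two gaps, carbon to carbon and oxygen to carbon. The computed path shows that at 23% of the stretch of the path in which the bonds change the electronic energy at B3LYP-D3(BJ)/def2-SVP in the gas phase is 15.4 kcal/mol above the complex of the two partners, with C6-C9 at 2.32 Å (bond order 0.17), O5-C4 at 2.32 Å (0.16).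

Next, the saddle point itself. On this path the transition state comes at 33% of the stretch of the path in which the bonds change. By the bond changes, judged by how far the bond changes have come, the transition state is early. What of the two new bonds at that place? The bond orders say that at the transition state, C6-C9 and O5-C4 are about equally far along.

Now the height. The path's own top corresponds to a barrier in electronic energy above the complex of the two partners at B3LYP-D3(BJ)/def2-SVP in the gas phase that comes to 16.6 kcal/mol. On the same geometries a second level gives a barrier in electronic energy above the complex of the two partners at ωB97M-V/def2-TZVP//B3LYP-D3(BJ)/def2-SVP in the gas phase that comes to 18.4 kcal/mol.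

I go over the top and on toward the ring. Each new bond has its own midpoint. For the carbon-carbon contact, C6-C9 reaches half of its change at 46% of the stretch of the path in which the bonds change. For the oxygen-carbon contact, O5-C4 reaches half of its change at 57% of that stretch.

One look remains, on the product side, again at the same two distances and at the energy. There, at 76% of the stretch of the path in which the bonds change the electronic energy at B3LYP-D3(BJ)/def2-SVP in the gas phase is 8.2 kcal/mol below the complex of the two partners, with C6-C9 at 1.66 Å (bond order 0.86), O5-C4 at 1.88 Å (0.61).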